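In `COC(=O)[CH-:9][S@@+:7](C)[CH2:2][C:5](OC)=[CH2:6]>>COC(=O)[C@@H:9]([CH2:6][C:5](OC)=[CH2:2])[S:7]C`, C6-C9 has to form and C2-S7 has to break. The step drawn here, read from left to right, is a [2,3]-sigmatropic rearrangement of an allylic sulfonium or ammonium ylide. The starting molecule is an ylide, neutral overall: S7 carries the formal positive charge, and C9, bonded directly to it, carries the formal negative charge. S7 bears three carbon substituents, namely a methyl group, C9 and C2, and it is drawn with a defined configuration. C9 bears one hydrogen and a methyl ester group. C2 is a methylene group that links S7 to C5. C5 carries a methoxy group and is doubly bonded to C6, a terminal methylene group, which makes this part of the molecule an enol ether. Read along the bonds, the reacting atoms make an open chain of five, C9, S7, C2, C5 and C6, and the bond to be made joins the two ends of that chain. Within the chain, C5-C2 rises to a double bond and C6-C5 drops to a single bond. The product carries no formal charge. Its new C6-C9 bond makes C9 a stereocentre, drawn with a defined configuration, that bears a hydrogen, the methyl ester group, S7 and C6. S7 is now a neutral sulfide sulfur between C9 and its methyl group. C6 is a methylene group between C9 and C5, and C5, still bearing the methoxy group, is doubly bonded to C2, now the terminal methylene group. Both barriers count from the reactant at its lowest located minimum, at B3LYP-D3(BJ)/def2-SVP in the gas phase, with geometries and harmonic frequencies of that level; in this class one molecule passes through the saddle point. The energy that vibrations keep at absolute zero, the zero-point energy, differs between starting point and saddle point: that difference is added. In electronic energy 9.8 kcal/mol, with zero-point energy 8.7 kcal/mol: this reaction's correction comes to -1.1 kcal/mol. 31 reactions of the class are counted: their median correction is -0.8 kcal/mol, and four of five run from -1.2 kcal/mol to -0.5 kcal/mol. Among these reactions a correction of -0.8 kcal/mol brought the electronic barrier to the one with zero-point energy, within a margin of 0.4 kcal/mol, in at least four cases in five. Here: 9.0 kcal/mol with the median correction, 8.7 kcal/mol by the calculation: 0.3 kcal/mol apart, inside the margin. B3LYP-D3(BJ)/def2-SVP puts this step's electronic barrier too low: on the same geometries ωB97M-V/def2-TZVP gives 19.4 kcal/mol.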